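Start with the groups in `C[C:3]#[N+:8][N-:9]/[C:4](C)=[N:2]/C1OCCO1>>C[c:3]1[n:8][n:9][c:4](C)[n:2]1C1OCCO1`: C3 carries a methyl group, C4 carries a second methyl group, and N2 carries a saturated ring of three carbons and two oxygens, attached through the carbon that stands between the two oxygens. The step drawn here, read from left to right, is a ring closure of an N-imidoyl nitrile imine to a 4H-1,2,4-triazole. The reactant holds an open chain of five atoms: C3, N8, N9, C4, N2. C3 is triply bonded to N8, N8 bears a formal positive charge, and its neighbour N9 bears a formal negative charge. N9 is singly bonded to C4, and C4 is doubly bonded to N2. The chain ends are C3 and N2, and these two atoms join: C3-N2 forms. Written with localised double bonds, the product has C3-N8 dropped to a double bond, N9-C4 risen to a double bond and C4-N2 dropped to a single bond. What is new is a five-membered ring of C3, N8, N9, C4 and N2 with no formal charges; N2 now bears three carbon neighbours, and C3 bears N2, N8 and its methyl group. One level throughout, B3LYP-D3(BJ)/def2-SVP, geometries and harmonic frequencies included; 298.15 K, an ideal gas at 1 atm; in this class one molecule passes through the saddle point; each barrier is taken from the reactant at its lowest located minimum. To reach a free energy of activation the electronic barrier is corrected for zero-point energy, for thermal enthalpy and, through minus the temperature times its change, for entropy. A correction of +1.1 kcal/mol leads from this step's barrier of 4.3 kcal/mol in electronic energy to 5.4 kcal/mol in free energy. Counted over 33 of the class's steps, the correction has a median of +0.7 kcal/mol; the middle four fifths reach from +0.4 kcal/mol to +1.2 kcal/mol; the step told here lies inside that range. A margin of 0.5 kcal/mol around the electronic barrier plus 0.7 kcal/mol took in at least four in five of these steps: keep it for a further step. Here: 4.3 kcal/mol plus 0.7 kcal/mol makes 5.0 kcal/mol, against 5.4 kcal/mol computed: 0.4 kcal/mol apart, inside the margin.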